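The problem I set myself: the reaction is `[H]/[N:2]=[C:9](\N)[NH:3][O:7][CH2:6]C>>C[CH2:6]/[NH+:2]=[C:9](/N)[NH:3][O-:7]`. How high is the barrier, and what is the reaction energy between the two sides? On the convention of the answer: the level is B3LYP-D3/TZVP in the gas phase and the energies are given in electronic energy, unless something else is named; a barrier is counted from the reactant as the data set optimised it on its own. The RGD1 data set gives the energies, at B3LYP-D3/TZVP; ours, on the set's geometries, are the bond orders and charges, at B3LYP-D3(BJ)/def2-SVP; the set assigned the saddle point to this reaction with a trained classifier, and it reports no path followed from it at a DFT level.

I read the reactant. It is `[H]/[N:2]=[C:9](\N)[NH:3][O:7][CH2:6]C`. C9 is the central carbon. It carries three nitrogens: the imine nitrogen N2 with its one hydrogen, an amino group, and N3. N3 is bonded to O7, and O7 holds the ethyl group through C6. That is the whole skeleton.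

Now the product, `C[CH2:6]/[NH+:2]=[C:9](/N)[NH:3][O-:7]`. The ethyl group stands on N2. O7 has no carbon any more and is drawn with a negative formal charge. N2 is drawn with a positive one. N3 and O7 are bonded as they were in the reactant. One molecule on each side, so this is an isomerisation.

Which bonds change? I commit: C6-N2 forms. C6-O7 breaks. Nothing else in the drawing is made or lost.

What shape has the transition state? I count the reacting atoms: C6, O7, N3, C9, N2. That is a ring of five atoms, with C6 held between O7 and N2.

How far is C6 from each of its two partners there? The calculation gives 2.20 Å for C6-N2 and 2.21 Å for C6-O7 at the transition state.

What do those distances mean in bonding terms? A word on the measure: the charges are IAO charges and the bond orders are of Wiberg's kind, in the IAO basis, at B3LYP-D3(BJ)/def2-SVP on the data set's geometries. The calculation finds C6-N2 with a bond order of 0.38 at the transition state and C6-O7 with a bond order of 0.42.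

Which of the two has changed further? On that, at the transition state, C6-N2 is less advanced than C6-O7. In shares: C6-N2 stands at 38% of its change in bond order at the transition state, and C6-O7 stands at 56% of its change in bond order. Where does that place the saddle point as a whole? Here on average the two forming and breaking bonds stand at 47% of their change in bond order, and the transition state is central.

What about the two bonds from C9 inside the ring? The drawing keeps one double and one single on both sides. The calculation finds C9-N2 with a bond order of 1.52 at the transition state and N3-C9 with a bond order of 1.21.

Where does the charge sit while C6 is between its partners? The calculation puts a charge of -0.48 e on N2, a charge of -0.09 e on C6 and a charge of -0.49 e on O7.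

Now the energies. How high is the climb? The calculation gives a 61.8 kcal/mol barrier in electronic energy at B3LYP-D3/TZVP in the gas phase (above the reactant as the data set optimised it on its own).

How do the two sides compare, one drawn neutral and one drawn with separated formal charges? The calculation gives a 7.2 kcal/mol reaction energy in electronic energy at B3LYP-D3/TZVP in the gas phase (between the molecules of the two sides, each as the data set optimised it on its own).

And the way back? The calculation gives a reverse barrier in electronic energy at B3LYP-D3/TZVP in the gas phase (above the product as the data set optimised it on its own) that comes to 54.6 kcal/mol.

Answer: a barrier of 61.8 kcal/mol in electronic energy at B3LYP-D3/TZVP in the gas phase (above the reactant as the data set optimised it on its own); a reaction energy of 7.2 kcal/mol in electronic energy at B3LYP-D3/TZVP in the gas phase (between the molecules of the two sides, each as the data set optimised it on its own).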